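Question: what changes in the step `[C-:9]#[O+:2].N/[C:8](=N/O)[NH:3]O>>N/[C:8](=N/O)[C:9](=[O:2])[NH:3]O`, how does its barrier stand at two kinds of calculation on one set of geometries, where does the step lie among its class, and what allowance does a next step of that class take?

In `N/[C:8](=N/O)[NH:3]O`, C8 carries three nitrogens: an amino group on a single bond, the oxime nitrogen on a double bond, and N3 on a single bond. N3 bears one hydrogen and a hydroxyl group, and the oxime nitrogen bears a hydroxyl group of its own. The partner `[C-:9]#[O+:2]` is carbon monoxide: C9 and O2 are joined by a triple bond, with a formal negative charge on C9 and a formal positive charge on O2.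

What changes in this step is this: a carbon-carbon bond forms, a carbon-nitrogen bond forms, a carbon-nitrogen bond breaks and a carbon-oxygen triple bond becomes a double bond; the class of this step holds steps that start from two molecules, taken from a public data set and computed anew, that share one pattern of such changes with it. Membership goes by the changing bonds and by which of them share an atom, not by what else the molecules bear; the largest member has 10 non-hydrogen atoms.

Here C9 enters between C8 and N3, which are bonded in the reactant and apart in the product. N3-C8 breaks, C9-C8 forms and N3-C9 forms in the same step, and C9-O2 drops to a double bond. The product `N/[C:8](=N/O)[C:9](=[O:2])[NH:3]O` has a new carbonyl group at C9, which stands between C8 and N3, and the formal charges on C9 and O2 are gone. C8 now bears C9 in place of N3.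

Geometries from B3LYP-D3(BJ)/def2-SVP; on them electronic energies in the gas phase, barriers from the separated molecules. 58.4 kcal/mol at B3LYP/def2-SVP, 55.0 kcal/mol at B3LYP-D3(BJ)/def2-SVP: this step's barrier moves by -3.4 kcal/mol between the two. Among the 68 steps of its class computed alike the median move is -3.4 kcal/mol; between -4.0 kcal/mol and -2.9 kcal/mol lie eight of ten: this step lies inside that span. Take the barrier at B3LYP/def2-SVP of a next step computed alike and add the median of its class; the barrier at B3LYP-D3(BJ)/def2-SVP should lie within 0.6 kcal/mol of that: it held in eight of ten or more of these steps. This step's own barriers, 58.4 kcal/mol at B3LYP/def2-SVP and 55.0 kcal/mol at B3LYP-D3(BJ)/def2-SVP, differ by 3.4 kcal/mol; the class's median added gives a sum of 55.0 kcal/mol, 0.0 kcal/mol away: within the allowance. This step is itself among the 68 steps counted. B3LYP-D3(BJ)/def2-SVP puts this step's barrier too low: on the same geometries ωB97M-V/def2-TZVP gives 66.2 kcal/mol.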